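Question: how does the open chain `CC(=C\N)/C(N)=C\O` close to the four-membered ring `CC1=C(N)C(O)C1N`, where on the path does the transition state lie, and how high is the barrier?

Start from the structures as drawn, with labels: `C[C:5](=[CH:3]\N)/[C:4](N)=[CH:9]\O>>C[C:5]1=[C:4](N)[CH:9](O)[CH:3]1N`. The reacting carbons form a chain C3, C5, C4, C9. C3 is a terminal carbon bearing an amino group and one hydrogen. C5 carries the methyl group. C4 carries the second amino group. C9 is the other terminal carbon and bears the hydroxy group and one hydrogen. In the reactant, two double bonds are drawn, one at each end of the chain, with a single bond between C5 and C4. In the product the two ends are joined, so the four labelled carbons make a ring of four atoms. C9-C3 forms as the new bond. C4-C9 drops to a single bond, C5-C3 drops to a single bond, and C4-C5 rises to a double bond. No bond between heavy atoms breaks.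

From the structures alone, the forecaster reasoned that the small ring and the lost conjugation should place the product above the reactant. It reasoned that the transition state should therefore come late, with the ring close to made. The forecaster thought that four donor substituents with no acceptor among them would give no special help to the closure. It reasoned that twisting the ends would cost the amino and hydroxy groups part of their conjugation, so it expected a barrier like that of the parent closure or somewhat above. The forecaster pictured bond making and the turning of the ends as one continuous motion, so it expected a single stage.

Now follow the path from the reactant end. Two conventions are needed: the level is B3LYP-D3(BJ)/def2-SVP in the gas phase and the energies are given in electronic energy, unless something else is named; a barrier is counted from the minimum at the reactant end of the path. Also, the bond orders are of Wiberg's kind, in the IAO basis.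

The thing to watch is the distance between the two chain ends and the bond order across that gap. On the way up, 26% into the stretch of the path in which the bonds change, the electronic energy at B3LYP-D3(BJ)/def2-SVP in the gas phase stands at 24.1 kcal/mol above the minimum at the reactant end of the path; C9-C3 is 2.56 Å long (bond order 0.15).

Where does the top of the path lie? The calculation finds that the transition state lies at 61% of the stretch of the path in which the bonds change. On the placement of the saddle point: the blind forecast that the transition state would be late does not hold: judged by how far the bond changes have come, the transition state is central.

How high is that top? The calculation gives a barrier of 35.8 kcal/mol in electronic energy above the minimum at the reactant end of the path at B3LYP-D3(BJ)/def2-SVP in the gas phase. Single-point energies on the same geometries give a barrier of 37.8 kcal/mol in electronic energy above the minimum at the reactant end of the path at ωB97M-V/def2-TZVP//B3LYP-D3(BJ)/def2-SVP in the gas phase. On the height: the blind forecast of 40.0 kcal/mol for the barrier in electronic energy above the minimum at the reactant end of the path at B3LYP-D3(BJ)/def2-SVP in the gas phase came out 4.2 kcal/mol too high.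

Beyond the top, look again at the same pair of carbons. On the product side, 77% into the stretch of the path in which the bonds change, the electronic energy at B3LYP-D3(BJ)/def2-SVP in the gas phase stands at 31.2 kcal/mol above the minimum at the reactant end of the path; C9-C3 is 2.01 Å long (bond order 0.67).

What remains is the shape of the path as a whole: the blind forecast that the path would run in one stage holds: the path runs in one stage.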